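Bonds to make and break in `CCO[C:9](=[CH2:3])[N-:4][N+:2]#[C:5]c1ccccc1>>CCO[C:9]1=[N:4][N:2]=[C:5](c2ccccc2)[CH2:3]1`: C5-C3 forms and is the one new bond, no bond breaks outright, and everything else is a reshuffling between atoms that stay bonded to each other. Read the reactant along its backbone and there are five atoms in a row: C3, C9, N4, N2, C5. C3 is a methylene end, doubly bonded to C9. C9 carries an ethoxy group through its oxygen and is singly bonded to N4, which bears the formal negative charge. N4 is singly bonded to N2, which bears the formal positive charge, and N2 is triply bonded to C5. C5 carries a phenyl group. The product is neutral as drawn, with a five-membered ring made of C9, N4, N2, C5 and C3. As drawn, from left to right, this step is a 1,5-electrocyclisation of an N-vinyl nitrile imine.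

Now the account, bond by bond, for my own later use. C5-C3 joins the two ends of the row, the carbon holding the phenyl group and the methylene carbon, so the ring closes there. C5-N2 drops from a triple to a double bond. C9-C3 drops to a single bond, so C3 ends up as a ring methylene, singly bonded to both C9 and C5 and still holding its two hydrogens. N4-C9 rises to a double bond. N4-N2 is drawn as a single bond on both sides. Both formal charges are gone from the drawn product.

What sits at the reacting atoms, as drawn: the phenyl group on C5, the ethoxy group on C9, two hydrogens on C3, and nothing beyond the chain atoms on N2 and N4. Neither nitrogen carries a substituent in either structure. The bond from C5 to the phenyl group and the bond from C9 to the ethoxy oxygen are the same in both structures as drawn. In the product C9 keeps its ethoxy group and C5 keeps its phenyl group, and the two nitrogens sit next to each other in the ring, between those two substituted carbons.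

How far a bond has come means the share that it has made of its change in Wiberg bond order between the path's two ends; energies are electronic, at B3LYP-D3(BJ)/def2-SVP, in the gas phase, counted from the minimum at the reactant end of the path. 13.5 kcal/mol up to the saddle point, -45.7 kcal/mol from end to end of the path. At the saddle point C5-C3 measures 2.49 Å (bond order 0.28). The forming bond has come 24% of its way at the saddle point; the 104 steps of its class computed alike show a median of 26%, eight of ten between 25% and 28%: this step lies at the lower edge of that span, within a point of its end. Cut in two at their median reaction energy, -39.9 kcal/mol, these steps stand so: the more downhill half has its saddle points at a median of 26%, the other half at 27%: within a point of each other: in this class the two halves do not part; this step is of the more downhill half. Three classes computed alike, in the order of their median reaction energies, each with that median and with the median of how far the bonds have come at its saddle points: this step's own class, 104 steps: -39.9 kcal/mol, 26%; 176 steps of the kind a 6 pi electrocyclic ring closure: -22.7 kcal/mol, 40%; 73 steps of the kind a selenoxide syn elimination: -6.7 kcal/mol, 46%. Within 2 points of the median of this step's class: there lie eight of ten or more of its steps, and so much a next step of the class has to allow for. On the same geometries the more reliable ωB97M-V/def2-TZVP gives this step a reaction energy of -56.5 kcal/mol. At ωB97M-V/def2-TZVP the median reaction energy for this step's class would be about -51 kcal/mol in place of -39.9 kcal/mol.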